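The bonds to be made and broken can be read from the step as drawn, `C[C:7](=[CH2:8])[N-:1][N+:9]#[C:5]c1ccco1>>C[C:7]1=[N:1][N:9]=[C:5](c2ccco2)[CH2:8]1`. The step drawn here, read from left to right, is a 1,5-electrocyclisation of an N-vinyl nitrile imine. C5-C8 is the one new bond of the step, and no bond between two atoms is lost outright: reactant and product are isomers. The reactant `[CH2:8]=[C:7](C)[N-:1][N+:9]#[C:5]c1ccco1` is an open chain of five atoms, C8, C7, N1, N9 and C5. C8 is a methylene end, joined by a double bond to C7, and C7 also carries a methyl group and the single bond to N1. N1 bears the formal negative charge. Its neighbour N9 bears the formal positive charge and a triple bond to C5. C5 is the other end of the chain and carries a furan ring, attached through the ring carbon next to the ring oxygen. The product `C[C:7]1=[N:1][N:9]=[C:5](c2ccco2)[CH2:8]1` is a neutral five-membered ring of three carbon atoms and two adjacent nitrogen atoms, with no formal charge on either nitrogen. In it, C7-C8 drops to a single bond, N1-C7 rises to a double bond, and C5-N9, triple on the reactant side, is a double bond. C8, with its two hydrogens, is the ring member between C5 and C7. Electronic energies in the gas phase are used throughout; only the level of the energy changes: the geometries are those of B3LYP-D3(BJ)/def2-SVP; a reaction energy is the difference between the reactant and the product, each at its lowest located minimum. At B3LYP/def2-SVP this step's reaction energy is -40.1 kcal/mol; at B3LYP-D3(BJ)/def2-SVP it is -41.5 kcal/mol: the reaction energy shifts by -1.4 kcal/mol. Within the class, over 133 counted steps, the median shift is -1.5 kcal/mol, with eight of ten between -2.1 kcal/mol and -0.7 kcal/mol; this step is among those counted and lies inside that span. For a further step in this class, the class's rule gives its reaction energy at B3LYP-D3(BJ)/def2-SVP as the one at B3LYP/def2-SVP less 1.5 kcal/mol, usually to within 0.8 kcal/mol, that span's farthest reach from its median; the margin is on the shift between the two levels alone, not on how accurate either level is. This step by the rule: -40.1 kcal/mol less 1.5 kcal/mol comes to -41.6 kcal/mol, against -41.5 kcal/mol at B3LYP-D3(BJ)/def2-SVP, a gap of 0.1 kcal/mol, inside the margin.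

How often such an estimate holds was counted on some computed cases of the class; for further cases it may hold less often.

B3LYP-D3(BJ)/def2-SVP puts this step's reaction energy too high: on the same geometries ωB97M-V/def2-TZVP gives -52.5 kcal/mol.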